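Groups, straight off the drawing: `CO[C:2](=[O:6])[N-:1][N+:4]#[C:5]c1ccc(C(F)(F)F)cc1>>CO[c:2]1[o:6][c:5](-c2ccc(C(F)(F)F)cc2)[n:4][n:1]1`. The end nitrogen N1 carries a methoxycarbonyl group, whose carbon C2 holds the methoxy oxygen and the carbonyl oxygen O6. The other end of the chain is C5, which carries a phenyl ring, and that ring has a trifluoromethyl group para to C5. Between the two ends sits N4, bonded to N1 on one side and triple-bonded to C5 on the other. Formal charges: minus on N1, plus on N4. The reactant is one open-chain molecule, neutral overall, with those two charges on neighbouring nitrogens, and the step happens inside it, with no partner. O6 bonds to C5: C5-O6 forms, the one new bond of the step, and no bond breaks. The drawn bonds shift around that closure: the triple bond C5-N4 drops to a double bond, C2-O6 drops to a single bond, and N1-C2 gains double-bond character. The product is a five-membered ring of two carbons, two nitrogens and one oxygen. O6 is now bonded to both C2 and C5, and neither N1 nor N4 carries a charge.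

This reaction's class has a card (a summary in numbers, counted over reactions of one class), which rests on 31 reactions of our own computing; each is, as drawn, a ring closure of an N-acyl nitrile imine to a 1,3,4-oxadiazole; without exception they start from a nitrile imine with a methoxycarbonyl group on the end nitrogen and a carbon group on the nitrile carbon. A barrier counts from the minimum at the reactant end of the path; all energies are electronic, at ωB97M-V/def2-TZVP//B3LYP-D3(BJ)/def2-SVP in the gas phase. 7.0 kcal/mol is the card's median barrier, and 6.4 kcal/mol to 7.9 kcal/mol holds eight of ten of its barriers. The card's test on itself: each member is left out in turn and given the median of the others; the mean absolute error is 0.6 kcal/mol, and 90% of the estimates lie within two kcal/mol. For this reaction, left out of the count, the card says 7.0 kcal/mol. Calculated, this reaction's barrier is 6.9 kcal/mol. Held against the range that eight in ten of the card's barriers fill, this barrier lies inside it. Estimate and calculation lie 0.1 kcal/mol apart, the estimate too high; on the mean the card errs by 0.6 kcal/mol, so this miss is the smaller. At the saddle point, eight of ten of the card's reactions show C5-O6 at 2.17 Å to 2.24 Å; estimate 2.23 Å, calculation 2.24 Å.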